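The tert-butoxy member: `CC(C)(C)O[C:4]1=[C:3](C(F)(F)F)[CH2:1][N:7]=[N:5][CH2:9]1>>CC(C)(C)O[C:4]([C:3](C(F)(F)F)=[CH2:1])=[CH2:9].[N:7]#[N:5]`

The isopropyl member: `CC(C)[C:4]1=[C:3](C(F)(F)F)[CH2:1][N:7]=[N:5][CH2:9]1>>CC(C)[C:4]([C:3](C(F)(F)F)=[CH2:1])=[CH2:9].[N:7]#[N:5]`

Taken from left to right as drawn, the one reaction is a retro-Diels-Alder loss of dinitrogen from a 3,6-dihydropyridazine to a diene and so is the other.

Same in both reactions: the left-hand side is one molecule, a six-membered ring with two nitrogens side by side, and the right-hand side is two molecules, an open-chain diene and dinitrogen. Ring atoms in order: C1, C3, C4, C9, N5, N7, then back to C1. A trifluoromethyl group is on C3.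

The bond changes read alike for the tert-butoxy member and the isopropyl member. C1-N7 and C9-N5 break, and those are the two bonds tying the nitrogens to carbon. C1-C3 rises to a double bond, and C4-C9 rises to a double bond. C3-C4 drops to a single bond. N5-N7 rises to a triple bond, and that pair of atoms is the dinitrogen on the right-hand side.

The one changed group is on C4. The tert-butoxy member has a tert-butoxy group there, joined through its oxygen; the isopropyl member has an isopropyl group, joined through its central carbon. On the left-hand side C4 is a ring carbon holding C3-C4 and C4-C9, so the group sits on an atom whose bonds change. That atom is next to C9, the carbon that has C9-N5. C1 stands one atom beyond C3. On the right-hand side the group is on C4 again, now an inner carbon of the diene, between C3 and the methylene end C9.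

Only the level changes; the reaction energies stay electronic and in the gas phase; the four numbers rest on the structures optimised at B3LYP-D3(BJ)/def2-SVP; lower means more negative or less positive, and a lower member is named only where the two differ by more than 1.0 kcal/mol; either member's reaction energy is a difference between the separate, relaxed molecules of the two sides: right-hand side less left-hand side.

The tert-butoxy member's reaction energy at M06-2X/def2-TZVP amounts to -38.2 kcal/mol, the isopropyl member's to -35.4 kcal/mol: the tert-butoxy member is lower in reaction energy by 2.8 kcal/mol.

Taken at ωB97M-V/def2-TZVP, the reaction energy is -36.5 kcal/mol in the tert-butoxy member's case and -34.4 kcal/mol in the isopropyl member's; the two differ by 2.1 kcal/mol, with the tert-butoxy member the lower.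

The isopropyl member's reaction energy less the tert-butoxy member's equals the energy of an exchange on paper, in which the isopropyl member's reaction runs forwards and the tert-butoxy member's backwards.

The tert-butoxy member's reaction energy shifts by +1.7 kcal/mol between M06-2X/def2-TZVP and ωB97M-V/def2-TZVP; the isopropyl member's shifts by +1.0 kcal/mol; the difference was +2.8 kcal/mol and becomes +2.1 kcal/mol: a change of 0.7 kcal/mol.

Within the class (315 counted pairs from 253 reactions), this change of level shifts a reaction energy by 1.2 kcal/mol and the difference within a pair by 0.3 kcal/mol, median sizes; in eight pairs out of ten the difference changes by at most 0.6 kcal/mol; for the 227 pairs that can be ranked at M06-2X/def2-TZVP, the ranking at ωB97M-V/def2-TZVP is the same in 211, reversed in none and too close to call in 16; this pair was itself counted.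

For a pair of the class that was not counted, take the difference as it stands at M06-2X/def2-TZVP and use that value at ωB97M-V/def2-TZVP: eight pairs out of ten stay within 0.6 kcal/mol; the lower member stays the lower in 211 of 227 pairs that can be ranked; for a single reaction energy the median shift is 1.2 kcal/mol, two times the difference's 0.3 kcal/mol or more; whether either level is right in itself, these counts do not say.

This pair's own difference changes by 0.7 kcal/mol between the two settings, outside the rule's 0.6 kcal/mol; at M06-2X/def2-TZVP as at ωB97M-V/def2-TZVP, the lower reaction energy belongs to the tert-butoxy member.

How often such an estimate holds was counted on some computed cases of the class; for further cases it may hold less often.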